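In `FC(F)(F)[C:3]#[CH:4].CO[B:7](OC)[Cl:9]>>CO[B:7](OC)/[CH:4]=[C:3](/C(F)(F)F)[Cl:9]`, the bonds to be made are C4-B7 and C3-Cl9, and the bond to be broken is B7-Cl9. C4-C3 is drawn triple in `[CH:4]#[C:3]C(F)(F)F` and double in `CO[B:7](/[CH:4]=[C:3](\[Cl:9])C(F)(F)F)OC`. C3 carries the trifluoromethyl group and C4 its hydrogen, while B7 in `CO[B:7]([Cl:9])OC` carries two methoxy groups and Cl9. In the product as drawn, B7 stands on C4, Cl9 stands on C3, and the two stand on the same side of the double bond. As drawn, from left to right, this step is a haloboration of an alkyne, boron and the halogen adding to one side over four centres.

At which level were the structures found? The saddle point and the minima on both sides were optimised at B3LYP-D3(BJ)/def2-SVP. Each further level is a single point on those structures.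

Three questions stay open. How high is the barrier at the level of the optimisation, and what reaction energy goes with it? What does M06-2X/def2-TZVP give for the two? And what does ωB97X-D/def2-TZVP give for them?

Unless something else is named, barriers are counted from the separated molecules and given in electronic energy, in the gas phase, at B3LYP-D3(BJ)/def2-SVP. Start with the level of the optimisation. The calculation gives the step a barrier that comes to 31.2 kcal/mol above the separated molecules, in electronic energy at B3LYP-D3(BJ)/def2-SVP in the gas phase. The step as drawn comes with a -23.4 kcal/mol reaction energy between the separate, relaxed molecules of the two sides, in electronic energy at B3LYP-D3(BJ)/def2-SVP in the gas phase.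

Now for the second question, on M06-2X/def2-TZVP. The single point assigns the step a barrier that comes to 38.7 kcal/mol above the separated molecules, in electronic energy at M06-2X/def2-TZVP//B3LYP-D3(BJ)/def2-SVP in the gas phase. Going from B3LYP-D3(BJ)/def2-SVP to M06-2X/def2-TZVP//B3LYP-D3(BJ)/def2-SVP, in electronic energy in the gas phase, raises the barrier, counted from the separated molecules, by 7.5 kcal/mol. The step as drawn now carries a -19.2 kcal/mol reaction energy between the separate, relaxed molecules of the two sides, in electronic energy at M06-2X/def2-TZVP//B3LYP-D3(BJ)/def2-SVP in the gas phase.

That leaves ωB97X-D/def2-TZVP, the remaining single point. For this saddle point, the computed result is a barrier that comes to 39.0 kcal/mol above the separated molecules, in electronic energy at ωB97X-D/def2-TZVP//B3LYP-D3(BJ)/def2-SVP in the gas phase. Going from B3LYP-D3(BJ)/def2-SVP to ωB97X-D/def2-TZVP//B3LYP-D3(BJ)/def2-SVP, in electronic energy in the gas phase, raises the barrier, counted from the separated molecules, by 7.8 kcal/mol. The step as drawn here carries a -20.4 kcal/mol reaction energy between the separate, relaxed molecules of the two sides, in electronic energy at ωB97X-D/def2-TZVP//B3LYP-D3(BJ)/def2-SVP in the gas phase.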